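The ring of atoms in which the bonds change belongs to the reaction `C[CH:8]=[CH2:3].C[N:4](N)[C:2](=O)O>>C[CH:8]([CH2:3][C:2](=O)O)[N:4](C)N`, and at the saddle point it holds four atoms: C2, C3, C8 and N4. Sorted by what happens to the bonds, this step stands with steps that start from two molecules, from a public data set, recomputed at one level, in which likewise a carbon-carbon bond forms, a carbon-nitrogen bond forms, a carbon-nitrogen bond breaks and a carbon-carbon double bond becomes a single bond. For the class it counts which bonds change and which of them share an atom, nothing else in the molecules; no member has more than 10 non-hydrogen atoms. One molecule is propene, `[CH2:3]=[CH:8]C`. Its double bond joins C8, which carries a methyl group and a hydrogen, to C3, the terminal methylene end. The other molecule, `C[N:4](N)[C:2](=O)O`, holds a carboxyl group on nitrogen: N4 carries a methyl group, an amino group and C2, and C2 is the carboxyl carbon, with a carbonyl oxygen and a hydroxyl group. The bond N4-C2 breaks. The carboxyl carbon C2 is joined to the methylene end through the new bond C2-C3, and N4 is joined to the internal alkene carbon through the new bond N4-C8. C8-C3 drops to a single bond. New in the product, `C[CH:8]([CH2:3][C:2](=O)O)[N:4](C)N`, are these two bonds: C2 bears C3 in place of N4, C3 is a methylene between C2 and C8, C8 bears N4 beside its methyl group and hydrogen, and N4 bears C8 in place of C2. Both barriers count from the separated molecules, at B3LYP-D3(BJ)/def2-SVP, with geometries and harmonic frequencies of that level, as ideal gases at 298.15 K and 1 atm each; in this class two molecules meet at the saddle point. A Gibbs free energy of activation adds to the electronic barrier the changes in zero-point energy, thermal enthalpy and, times minus the temperature, entropy. This step has an electronic barrier of 48.4 kcal/mol; in free energy it stands at 62.8 kcal/mol: a correction of +14.4 kcal/mol. Taken alone the entropy term amounts to +14.7 kcal/mol; joining two freely moving molecules into one unit at the saddle point trades translation and rotation for vibration. 210 steps counted for the class: a median correction of +14.1 kcal/mol, four in five between +12.6 kcal/mol and +15.5 kcal/mol; this step's correction lies inside that range. The rule to carry over: electronic barrier plus 14.1 kcal/mol gives the barrier in free energy, within 1.5 kcal/mol for at least four in five counted steps. For this step the sum is 62.5 kcal/mol, the computed barrier 62.8 kcal/mol: a gap of 0.3 kcal/mol, inside the margin.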